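`CC(=O)c1ccc([C:3]#[CH:8])cc1.C[S:5][OH:9]`

Notes to self, so I can pick this up again later. Start with what sits on the reacting atoms. In the alkyne partner, C3 carries a benzene ring, and that ring has an acetyl group in the para position. C8 is the terminal alkyne carbon and carries one hydrogen of its own. In the other partner, S5 carries a methyl group and O9, and O9 carries H9. So the sulfur sits between a methyl group and the oxygen, and H9 is the one hydrogen on O9.

The reaction as drawn: `CC(=O)c1ccc([C:3]#[CH:8])cc1.C[S:5][OH:9]>>CC(=O)c1ccc([C:3](=[CH2:8])[S@@:5](C)=[O:9])cc1`.

As drawn, from left to right, this step is a syn addition of a sulfenic acid to an alkyne over five centres, giving the vinyl sulfoxide.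

Reading across the arrow, two bonds form, C8-H9 and C3-S5, and one breaks, O9-H9. C8-C3 is drawn triple on the left and double on the right. The sulfur-oxygen bond is drawn single on the left and double on the right. On the right, C3 carries the ring, C8 and S5, and C8 is a methylene end that holds the former H9 beside its own hydrogen. The benzene ring, the acetyl group and the methyl group on sulfur are drawn alike on both sides. So H9 goes from O9 to C8, and S5 binds to C3.

Conventions before any numbers: barriers are counted from the complex of the two partners; unless something else is named they are given in electronic energy, in the gas phase, at B3LYP-D3(BJ)/def2-SVP. For the bonds, the charges are IAO charges and the bond orders are of Wiberg's kind, in the IAO basis.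

Three bonds to watch, by label: C8-H9, C3-S5 and O9-H9. Once 4% of the stretch of the path in which the bonds change lies behind, the electronic energy at B3LYP-D3(BJ)/def2-SVP in the gas phase has come to 6.8 kcal/mol above the complex of the two partners; C8-H9 measures 1.90 Å (bond order 0.07), C3-S5 measures 2.83 Å (0.06), O9-H9 measures 0.99 Å (0.79).

Where does the transition state lie? The transition state lies at 50% of the stretch of the path in which the bonds change. Judged by how far the bond changes have come, the transition state is early.

How high is the saddle point? The calculation gives a 15.3 kcal/mol barrier at B3LYP-D3(BJ)/def2-SVP in the gas phase, in electronic energy, above the complex of the two partners. Next to that stands a 19.2 kcal/mol barrier at ωB97M-V/def2-TZVP//B3LYP-D3(BJ)/def2-SVP in the gas phase, in electronic energy, above the complex of the two partners.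

Do O9-H9 and C8-H9 change one after the other, or together? Along the path O9-H9 and C8-H9 change together. For H9, C8-H9 reaches half of its change at 53% of the stretch of the path in which the bonds change, and O9-H9 reaches half of its change at 53% of that stretch. Over at S5, C3-S5 reaches half of its change at 54% of that stretch.

Now back to C8-H9, C3-S5 and O9-H9. Once 100% of the stretch of the path in which the bonds change lies behind, the electronic energy at B3LYP-D3(BJ)/def2-SVP in the gas phase has come to 12.0 kcal/mol below the complex of the two partners; C8-H9 measures 1.10 Å (bond order 0.90), C3-S5 measures 1.99 Å (0.75), O9-H9 measures 2.01 Å (0.04). At 100% of that stretch the path is not yet at its end: the energy there lies 5.7 kcal/mol above the minimum at the product end of the path. The step as drawn carries a -17.7 kcal/mol reaction energy at B3LYP-D3(BJ)/def2-SVP in the gas phase, in electronic energy, between the minima at the two ends of the path.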